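`C1C[N+:9]([O-:7])=[CH:4]C1.C[C:6](C)=[CH:3][N+](=O)[O-]`

I begin with the ring of five atoms in which the bonds change. Three of them, O7, N9 and C4, come from `C1C[N+:9]([O-:7])=[CH:4]C1`. The other two, C3 and C6, come from `C[C:6](C)=[CH:3][N+](=O)[O-]`. I read the drawing. O7 is bonded to N9, and N9 is double-bonded to C4. C3 carries the nitro group, C6 carries two methyl groups, and C3 and C6 are double-bonded. The drawn ring of the cyclic molecule stays closed in every product.

Two bonds form, one at C4 and one at O7. I can pair the atoms in two ways. Either C4-C6 forms and O7-C3 forms, and the nitro-bearing carbon ends up at oxygen: `C1C[N+:9]([O-:7])=[CH:4]C1.C[C:6](C)=[CH:3][N+](=O)[O-]>>C[C:6]1(C)[C@H:4]2CCC[N:9]2[O:7][C@@H:3]1[N+](=O)[O-]`. Or C4-C3 forms and O7-C6 forms, and the nitro-bearing carbon ends up at carbon: `C1C[N+:9]([O-:7])=[CH:4]C1.C[C:6](C)=[CH:3][N+](=O)[O-]>>C[C:6]1(C)[O:7][N:9]2CCC[C@@H:4]2[C@H:3]1[N+](=O)[O-]`. Either way, C4-N9 drops to a single bond and C3-C6 drops to a single bond.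

Each pairing comes in two shapes, endo and exo, named by the nitro group. That makes four paths with four products. At oxygen, exo gives `CC1(C)[C@@H]([N+](=O)[O-])ON2CCC[C@@H]21` and endo gives `CC1(C)[C@@H]2CCCN2O[C@@H]1[N+](=O)[O-]`. At carbon, exo gives `CC1(C)ON2CCC[C@@H]2[C@H]1[N+](=O)[O-]` and endo gives `CC1(C)ON2CCC[C@@H]2[C@@H]1[N+](=O)[O-]`.

Three questions are open. How far has each new bond come at each transition state? How high is each barrier? What differs in charge from path to path?

I take the questions in that order, and I need a measure for the bonds. By bond order is meant the Wiberg bond order in the IAO basis, by charge the IAO charge, at B3LYP-D3(BJ)/def2-SVP.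

I start with the pairing at oxygen, exo shape. Here C4-C6 stands at 54% of its change in bond order at the transition state of the exo nitro-bearing carbon at oxygen path, and O7-C3 stands at 31% of its change in bond order. Which new bond has come further? At the transition state of the exo nitro-bearing carbon at oxygen path, C4-C6 is further along than O7-C3.

Now the endo shape of the same pairing. Here C4-C6 stands at 53% of its change in bond order at the transition state of the endo nitro-bearing carbon at oxygen path, and O7-C3 stands at 34% of its change in bond order. I ask the same question again. At the transition state of the endo nitro-bearing carbon at oxygen path, O7-C3 is less advanced than C4-C6.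

I turn to the pairing at carbon, exo shape. Here C4-C3 stands at 37% of its change in bond order at the transition state of the exo nitro-bearing carbon at carbon path, and O7-C6 stands at 50% of its change in bond order.

The endo shape comes next. Here C4-C3 stands at 34% of its change in bond order at the transition state of the endo nitro-bearing carbon at carbon path, and O7-C6 stands at 54% of its change in bond order.

Where do the four saddle points stand along their paths? The transition state is central in all four paths.

That settles the bonds. Now I need energies. Energies are given in electronic energy at ωB97M-V/def2-TZVP//B3LYP-D3(BJ)/def2-SVP in the gas phase and a barrier is counted from the separated molecules, unless something else is named.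

I put all four side by side: in rising order of the barrier in electronic energy above the separated molecules at ωB97M-V/def2-TZVP//B3LYP-D3(BJ)/def2-SVP in the gas phase: the endo nitro-bearing carbon at carbon path, 2.4 kcal/mol; the exo nitro-bearing carbon at carbon path, 4.9 kcal/mol; the endo nitro-bearing carbon at oxygen path, 13.5 kcal/mol, and the exo nitro-bearing carbon at oxygen path, 13.8 kcal/mol, about the same. The four barriers span a range of 11.4 kcal/mol between the lowest and the highest value of the barrier in electronic energy above the separated molecules at ωB97M-V/def2-TZVP//B3LYP-D3(BJ)/def2-SVP in the gas phase in the series.

I compare the two shapes at carbon. The calculation has the barrier in electronic energy above the separated molecules at ωB97M-V/def2-TZVP//B3LYP-D3(BJ)/def2-SVP in the gas phase of the exo nitro-bearing carbon at carbon path lies 2.5 kcal/mol above that of the endo nitro-bearing carbon at carbon path. The endo nitro-bearing carbon at carbon path is favoured over the exo nitro-bearing carbon at carbon path, of the paths computed.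

Now I compare the two pairings in the endo shape, where the barrier in electronic energy above the separated molecules at ωB97M-V/def2-TZVP//B3LYP-D3(BJ)/def2-SVP in the gas phase of the endo nitro-bearing carbon at oxygen path lies 11.1 kcal/mol above that of the endo nitro-bearing carbon at carbon path.

What about the products themselves? I list them too: in rising order of the reaction energy in electronic energy between the separate, relaxed molecules of the two sides at ωB97M-V/def2-TZVP//B3LYP-D3(BJ)/def2-SVP in the gas phase: the exo nitro-bearing carbon at carbon path, -36.3 kcal/mol; the endo nitro-bearing carbon at oxygen path, -34.0 kcal/mol, and the endo nitro-bearing carbon at carbon path, -33.5 kcal/mol, and the exo nitro-bearing carbon at oxygen path, -33.3 kcal/mol, about the same.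

On to the charges at the saddle points, atom by atom. I begin with C4, the atom that gains a new bond to carbon on every path. The calculation arranges them like this: in rising order of the charge on C4 at the transition state: the endo nitro-bearing carbon at oxygen path, -0.05 e, and the exo nitro-bearing carbon at oxygen path, -0.04 e, about the same; the endo nitro-bearing carbon at carbon path, 0.00 e, and the exo nitro-bearing carbon at carbon path, 0.00 e, about the same.

Does the charge on C4 at the transition state go along with the barrier?

Among the four paths, in every pair that differs in both, the lower barrier in electronic energy above the separated molecules at ωB97M-V/def2-TZVP//B3LYP-D3(BJ)/def2-SVP in the gas phase goes with the more positive charge on C4 at the transition state; in one further pair the barrier differs though that charge does not.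

O7 comes next. The pairing at carbon shows -0.39 e on O7 at the transition state of the endo nitro-bearing carbon at carbon path and -0.41 e on O7 at the transition state of the exo nitro-bearing carbon at carbon path. The pairing at oxygen shows -0.36 e on O7 at the transition state of the endo nitro-bearing carbon at oxygen path and -0.38 e on O7 at the transition state of the exo nitro-bearing carbon at oxygen path.

Does the charge on O7 at the transition state go along with the barrier?

Among the four paths, in every pair that differs in both, the lower barrier in electronic energy above the separated molecules at ωB97M-V/def2-TZVP//B3LYP-D3(BJ)/def2-SVP in the gas phase goes with the more negative charge on O7 at the transition state; in two further pairs the barrier differs though that charge does not.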